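The forecaster could see the two reactants, `[H]/N=[C:7]1\O[CH:5]1[CH:6]=[CH2:3]` and `N[CH:9]=O`, the single product `[H]/N=[C:7](\O/[CH:5]=[CH:6]\[CH3:3])[C:9](N)=O`, and the list of bonds that change. It saw no geometry of the saddle point and no energy.

The drawn structures fix the bookkeeping. In the reactant, C7 and C5 belong to a three-membered ring with oxygen, C7 carries the imine nitrogen, and C5 carries the vinyl group made of C6 and C3. In the second reactant, C9 is bonded to H9, to the amino group and to the carbonyl oxygen. Between reactants and product, C7-C9 forms, C3-H9 forms, C9-H9 breaks and C7-C5 breaks. C3-C6 drops to a single bond, and C5-C6 rises to a double bond. The six reacting atoms, C9, C7, C5, C6, C3 and H9, make up a ring at the transition state.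

The forecaster reasoned that opening the small ring would help the step, and that the new enol ether and the new carbon-carbon bond would add to the gain. Against this, it reasoned that the formyl carbon-hydrogen bond would be costly to break and that H9 should be reluctant to leave C9. The forecaster thought that arranging two molecules into a six-membered cyclic saddle point would add to the cost. The barrier was therefore expected to lie above that of ordinary cycloadditions, and the ring opening was expected to keep it from going further up. For the geometry, the forecaster pictured C7-C5 as clearly stretched but incompletely broken. It expected H9 to sit roughly in the middle between C9 and C3. The forecaster judged bond making and bond breaking to be in balance, so it expected a central transition state.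

The geometry comes before the energies. The saddle point shows C7-C9 at 2.19 Å and C3-H9 at 1.30 Å and C9-H9 at 1.41 Å and C7-C5 at 1.69 Å at the transition state. A word on definitions is needed for what comes next: bond orders are Wiberg bond orders in the IAO basis and charges are IAO charges, at B3LYP-D3(BJ)/def2-SVP on the data set's geometries. On the hydrogen transfer, C9-H9 has made 56% of its change in bond order at the transition state, and C3-H9 has made 53% of its change in bond order. On the two carbon-carbon bonds, C7-C5 has made 36% of its change in bond order, and C7-C9 has made 34% of its change in bond order. Across all four, the four forming and breaking bonds have made 45% of their change in bond order on average, and the calculation gives a synchronicity of 0.85 at the transition state.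

For the energies a convention is required: barriers are counted from the separate reactants, each as the data set optimised it on its own; unless something else is named they are given in electronic energy, in the gas phase, at B3LYP-D3/TZVP. Bond orders and charges are ours, at B3LYP-D3(BJ)/def2-SVP on the geometries of the RGD1 data set; the energies are that set's own, at B3LYP-D3/TZVP; the set assigned the saddle point to this reaction with a trained classifier, and it reports no path followed from it at a DFT level. The calculation gives a barrier of 60.8 kcal/mol in electronic energy at B3LYP-D3/TZVP in the gas phase (above the separate reactants, each as the data set optimised it on its own). The balance between the two sides is a -40.4 kcal/mol reaction energy in electronic energy at B3LYP-D3/TZVP in the gas phase (between the molecules of the two sides, each as the data set optimised it on its own). For the back reaction the calculation gives a 101.2 kcal/mol reverse barrier in electronic energy at B3LYP-D3/TZVP in the gas phase (above the product as the data set optimised it on its own).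

The verdicts can now be taken item by item. On the barrier: the blind forecast of 40.0 kcal/mol for the barrier in electronic energy at B3LYP-D3/TZVP in the gas phase (above the separate reactants, each as the data set optimised it on its own) lies 20.8 kcal/mol under the calculated value. On the breaking bond to hydrogen: the blind forecast of 1.35 Å for C9-H9 at the transition state is 0.06 Å shorter than the calculated value and counts as a hit. On the ring bond: the forecast of 2.00 Å for C7-C5 is 0.31 Å longer than the calculated value. On the character of the saddle point: the blind forecast that the transition state would be central holds: this is a central transition state.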